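`CC(C)(C)[N+:8](=[CH2:1])[O-:3].C[Se][CH:2]=[CH2:6]`

The nitrogen N8 of `[CH2:1]=[N+:8]([O-:3])C(C)(C)C` carries a tert-butyl group and stands between the methylene end C1 and the oxygen O3; in `[CH2:6]=[CH:2][Se]C` a methylseleno group sits on C2, next to the methylene end C6. The whole step is drawn as `CC(C)(C)[N+:8](=[CH2:1])[O-:3].C[Se][CH:2]=[CH2:6]>>C[Se][C@H:2]1[CH2:1][N:8](C(C)(C)C)[O:3][CH2:6]1`. As drawn, from left to right, this step is a 1,3-dipolar cycloaddition of a nitrone to an alkene. The bonds C1-C2 and O3-C6 form, and the drawn product holds a ring of five atoms: C1, C2, C6, O3 and N8. Each of the drawn double bonds C1-N8 and C2-C6 drops to a single bond. The path at hand is the exo one.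

The forecaster reasoned that the methylseleno group would act as a weak and soft donor and no strong activator. The forecaster expected a barrier above that of a strongly polarized partner, eased by the polarizable selenium. It expected the selenium lone pair to stabilize the partial charge developing at C2. The forecaster reasoned that turning one carbon-carbon pi bond and the nitrone pi system into two new sigma bonds should make the step exothermic on the electronic surface.

For the numbers that come next, unless something else is named, an energy here is an electronic energy at ωB97M-V/def2-TZVP on geometries from B3LYP-D3(BJ)/def2-SVP in the gas phase and a barrier is counted from the separated molecules. The calculation gives a barrier of 15.6 kcal/mol at ωB97M-V/def2-TZVP//B3LYP-D3(BJ)/def2-SVP in the gas phase, in electronic energy, above the separated molecules. The blind forecast of 13.0 kcal/mol for the barrier in electronic energy above the separated molecules at ωB97M-V/def2-TZVP//B3LYP-D3(BJ)/def2-SVP in the gas phase proved 2.6 kcal/mol too low.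

Zero-point energy is the vibrational energy that a molecule keeps even in its lowest state. With this term included, the step has a barrier of 17.2 kcal/mol at ωB97M-V/def2-TZVP//B3LYP-D3(BJ)/def2-SVP in the gas phase, in electronic energy with zero-point energy, above the separated molecules. Enthalpy comes next, with a barrier of 16.6 kcal/mol at ωB97M-V/def2-TZVP//B3LYP-D3(BJ)/def2-SVP in the gas phase, in enthalpy, above the separated molecules. The harmonic free energy then brings a barrier of 29.9 kcal/mol at ωB97M-V/def2-TZVP//B3LYP-D3(BJ)/def2-SVP in the gas phase, in free energy (harmonic, 1 atm), above the separated molecules. The low-mode treatment yields a barrier of 30.9 kcal/mol at ωB97M-V/def2-TZVP//B3LYP-D3(BJ)/def2-SVP in the gas phase, in free energy (low modes after Grimme, 1 atm), above the separated molecules. Returning to harmonic modes, the other standard state gives a barrier of 28.1 kcal/mol at ωB97M-V/def2-TZVP//B3LYP-D3(BJ)/def2-SVP in the gas phase, in free energy (harmonic, 1 M), above the separated molecules. The low-mode treatment in that standard state comes to a barrier of 29.0 kcal/mol at ωB97M-V/def2-TZVP//B3LYP-D3(BJ)/def2-SVP in the gas phase, in free energy (low modes after Grimme, 1 M), above the separated molecules.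

Other levels can be set on the same geometries. One set of structures, the saddle point and the minima on both sides as optimised at B3LYP-D3(BJ)/def2-SVP, gives a barrier in electronic energy above the separated molecules in the gas phase of 11.0 kcal/mol at B3LYP-D3(BJ)/def2-SVP, 9.9 kcal/mol at B3LYP-D3(BJ)/6-31G(d), 15.5 kcal/mol at B3LYP-D3(BJ)/def2-TZVP, 9.6 kcal/mol at PBE0-D3(BJ)/def2-SVP and 15.6 kcal/mol at ωB97M-V/def2-TZVP. Set against B3LYP-D3(BJ)/def2-SVP, B3LYP-D3(BJ)/def2-TZVP//B3LYP-D3(BJ)/def2-SVP raises the barrier, counted from the separated molecules, by 4.5 kcal/mol; both barriers are in electronic energy in the gas phase. On the other side, set against B3LYP-D3(BJ)/def2-SVP, PBE0-D3(BJ)/def2-SVP//B3LYP-D3(BJ)/def2-SVP lowers the barrier, counted from the separated molecules, by 1.4 kcal/mol; both barriers are in electronic energy in the gas phase.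

The path ends with a reaction energy of -23.5 kcal/mol at ωB97M-V/def2-TZVP//B3LYP-D3(BJ)/def2-SVP in the gas phase, in electronic energy, between the minima at the two ends of the path. The geometry's own level gives a reaction energy of -16.9 kcal/mol at B3LYP-D3(BJ)/def2-SVP in the gas phase, in electronic energy, between the minima at the two ends of the path. The separated molecules give a reaction energy of -31.0 kcal/mol at ωB97M-V/def2-TZVP//B3LYP-D3(BJ)/def2-SVP in the gas phase, in electronic energy, between the separate, relaxed molecules of the two sides. The blind forecast of -30.0 kcal/mol for the reaction energy in electronic energy between the separate, relaxed molecules of the two sides at ωB97M-V/def2-TZVP//B3LYP-D3(BJ)/def2-SVP in the gas phase proved 1.0 kcal/mol too high, which counts as a hit.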